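`C/[CH:6]=[CH:5]/[CH:7]=[CH:8]/Cl.C[CH:4]=[O:2]>>C[C@H:6]1[CH:5]=[CH:7][C@@H:8](Cl)[C@H:4](C)[O:2]1`

`CO/[CH:8]=[CH:7]/[CH:5]=[CH:6]/C.C[CH:4]=[O:2]>>CO[C@@H:8]1[CH:7]=[CH:5][C@H:6](C)[O:2][C@H:4]1C`

Taken from left to right as drawn, the one reaction is a hetero-Diels-Alder reaction of a diene with a heterodienophile and so is the other.

The single change between the two structures stands on C8: the chloro member carries a chlorine atom there, the methoxy member a methoxy group bonded through its oxygen. On the left-hand side of each reaction stand two molecules. One is an open chain that runs from a methyl group through C6, C5, C7 and C8, with double bonds between C6 and C5 and between C7 and C8. The other is acetaldehyde, with its methyl group on C4 and a double bond between C4 and O2. On the right-hand side stands one molecule, a ring of six atoms in the sequence O2, C4, C8, C7, C5, C6, with a methyl group on C4 and another on C6. Two bonds form, C8-C4 and C6-O2. C8-C7 drops to a single bond, C5-C6 drops to a single bond and C4-O2 drops to a single bond, while C7-C5 rises to a double bond. On the left-hand side the changed group sits on C8, the end carbon of the chain and an atom whose bonds change. On the right-hand side it sits on that atom as a ring carbon, next to C4 and C7.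

What is compared throughout is the electronic reaction energy at B3LYP-D3(BJ)/def2-SVP; either member's reaction energy is a difference between the separate, relaxed molecules of the two sides: right-hand side less left-hand side; structures are not part of the comparison: reactants and products are the gas-phase ones in both media; lower means further towards the negative; at 1.0 kcal/mol or less apart, two reaction energies are too close to call. In the gas phase the chloro member shows a reaction energy of -26.4 kcal/mol, the methoxy member one of -19.6 kcal/mol: the chloro member is lower in reaction energy by 6.8 kcal/mol. In a conductor-like polarizable continuum model of toluene, -24.9 kcal/mol is computed as the reaction energy of the chloro member, -17.9 kcal/mol as that of the methoxy member; the chloro member's reaction energy is the lower of the two, by 7.0 kcal/mol. The difference, the methoxy member's reaction energy less the chloro member's, is itself a reaction energy: that of a formal exchange, the methoxy member's reaction run forwards and the chloro member's run backwards. The step from the gas phase to the conductor-like model of toluene changes the reaction energy of the chloro member by +1.5 kcal/mol and that of the methoxy member by +1.7 kcal/mol: the difference goes from +6.8 kcal/mol to +7.0 kcal/mol, a change of 0.2 kcal/mol. For this class the count runs over 479 pairs, which draw on 470 reactions: signs aside, the median is 1.1 kcal/mol for a reaction energy's shift and 0.3 kcal/mol for a difference's change, and 0.7 kcal/mol bounds the change in eight pairs out of ten; 337 pairs can be ranked in the gas phase, and in the conductor-like model of toluene the ranking is unchanged in 324, reversed in none and lost, as too close, in 13; this pair is part of that count. For one more pair from the class, take the difference in the conductor-like model of toluene to be its value in the gas phase: within 0.7 kcal/mol of that value eight times out of ten; the ranking is kept in 324 of 337 ranked pairs; for a single reaction energy the median shift is 1.1 kcal/mol, two times the difference's 0.3 kcal/mol or more; agreement between the two settings is counted; the accuracy of the continuum model is a separate matter. Held against that rule, this pair's difference changes by 0.2 kcal/mol, within the rule's 0.7 kcal/mol; the ranking is the same both times: the chloro member lies lower in the gas phase and in the conductor-like model of toluene.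

How often such an estimate holds was counted on some computed cases of the class; for further cases it may hold less often.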